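The question is which bonds change in this step, and between which labelled atoms. As drawn in `CO[C@:8]1(C(C)C)[CH:5]=[CH:9][C:4]1=O>>CO/[C:8](C(C)C)=[CH:5]/[CH:9]=[C:4]=O`, C8 of the reactant carries a methoxy group and an isopropyl group, and its neighbour C4 carries the carbonyl oxygen. As drawn, from left to right, this step is an electrocyclic ring opening of a cyclobutenone to a vinylketene.

The reactant is a ketone built on a four-membered ring that holds one carbon-carbon double bond. Its ring runs from the carbonyl carbon C4 to C8, on to C5, on to C9 and back to C4, with the double bond between C5 and C9 and one hydrogen on each of these two atoms. C8 is the stereocentre of the reactant and bears no hydrogen. The product is an open chain with its carbons in the order C8, C5, C9, C4, and the oxygen on C4 at its end. C4-C8 breaks, and no bond forms between atoms that were apart. C5-C8 rises to a double bond. C4-C9 rises to a double bond. C9-C5 drops to a single bond. In the product, C4 stands between C9 and the oxygen with a double bond to each, and this is the ketene end of the chain. The double bond between C8 and C5 is drawn with a defined geometry, with the methoxy group and C9 on opposite sides.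

All energies are electronic energies in the gas phase; by reaction energy is meant the difference between the reactant and the product, each at its lowest located minimum; the two levels differ in how the energy is computed, not in the structures: the geometries are those of B3LYP-D3(BJ)/def2-SVP. This step's reaction energy is -8.5 kcal/mol at B3LYP-D3(BJ)/def2-SVP and -4.7 kcal/mol at ωB97M-V/def2-TZVP: the reaction energy shifts by +3.8 kcal/mol. Within the class, over 919 counted steps, the same change of level shifts the reaction energy by +2.6 kcal/mol in the median, by +1.2 kcal/mol to +4.1 kcal/mol in eight of ten; among those counted, this step lies inside that span. With a further step of this class in hand, the estimate of the reaction energy at ωB97M-V/def2-TZVP is the value at B3LYP-D3(BJ)/def2-SVP plus 2.6 kcal/mol; 1.5 kcal/mol is the margin, as far as that span reaches from the median; the margin is on the shift between the two levels alone, not on how accurate either level is. This step by the rule: -8.5 kcal/mol plus 2.6 kcal/mol comes to -5.9 kcal/mol, against -4.7 kcal/mol at ωB97M-V/def2-TZVP; the two values lie 1.2 kcal/mol apart, inside the margin.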